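Both reacting molecules carry a carbonyl group directly on a reacting atom, as the drawing shows: `COC(=O)[N:4]=[N+:6]=[N-:8].O=C(C(F)(F)F)[CH:9]=[CH2:1]>>COC(=O)[N:4]1[N:6]=[N:8][C@H:9](C(=O)C(F)(F)F)[CH2:1]1`. The step drawn here, read from left to right, is a 1,3-dipolar cycloaddition of an azide to an alkene. In `COC(=O)[N:4]=[N+:6]=[N-:8]` the nitrogen N4 bears the carbonyl carbon of a methoxycarbonyl group, N6 is the central nitrogen with the formal positive charge, and N8 is the terminal nitrogen with the formal negative charge. In `[CH2:1]=[CH:9]C(=O)C(F)(F)F` C1 is a methylene end, doubly bonded to C9, and C9 carries one hydrogen and the carbonyl carbon of a ketone whose other substituent is a trifluoromethyl group. Two bonds form: N4-C1 joins the nitrogen bearing the methoxycarbonyl group to the methylene end, and N8-C9 joins the terminal nitrogen to the carbon that holds the ketone. N4-N6 drops to a single bond and C1-C9 drops to a single bond. The drawn product `COC(=O)[N:4]1[CH2:1][C@@H:9](C(=O)C(F)(F)F)[N:8]=[N:6]1` has no formal charges, and its five-membered ring holds N4, N6, N8, C9 and C1, with a double bond between N6 and N8. C9 is a stereocentre there, drawn as one configuration. At the saddle point the reacting atoms form a ring of five atoms, and the shape is s-cis: the non-reacting carbonyl group on C9 has its oxygen on the same side of its bond to C9 as the double bond C1-C9. The barriers told here are electronic energies, all at B3LYP-D3(BJ)/def2-SVP; a barrier is counted from the separated molecules; every structure stays as optimised in the gas phase; a solvent model changes the energy alone. This step's barrier stands at 9.8 kcal/mol in a conductor-like polarizable continuum model of acetonitrile and at 8.2 kcal/mol in the SMD (solvation model based on density) continuum model of acetonitrile, and the shift is -1.6 kcal/mol. Across the 647 steps counted in this class, the same change of model shifts the barrier by -1.4 kcal/mol in the median, and by -1.7 kcal/mol to -1.0 kcal/mol in eight of ten; this step belongs to those counted and lies within that span. Turning to a further step of this class, the class's rule gives that step's barrier in the SMD model of acetonitrile as the one in the conductor-like model of acetonitrile less 1.4 kcal/mol; the margin that goes with the estimate is 0.4 kcal/mol (so far does the span reach from its median); that margin is on the change of model alone. With this step's own numbers the rule reads 9.8 kcal/mol less 1.4 kcal/mol, or 8.4 kcal/mol; in the SMD model of acetonitrile the calculation finds 8.2 kcal/mol, a distance of 0.2 kcal/mol, inside the margin; with nothing taken off the gap would be 1.6 kcal/mol. On the same geometries the more reliable ωB97M-V/def2-TZVP puts this step's gas-phase barrier 7.0 kcal/mol higher than B3LYP-D3(BJ)/def2-SVP does.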